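`O=C1CC[N+:8](=[CH2:1])[N-:6]1.C1CC1[CH:9]=[CH2:7]>>O=C1CC[N:8]2[CH2:1][CH2:7][C@H:9](C3CC3)[N:6]12`

`O=C1CC[N+:8](=[CH2:1])[N-:6]1.COC[CH:9]=[CH2:7]>>COC[C@@H:9]1[N:6]2C(=O)CC[N:8]2[CH2:1][CH2:7]1`

As drawn, from left to right, either reaction is a 1,3-dipolar cycloaddition of an azomethine imine to an alkene.

Same in the cyclopropyl member and the methoxymethyl member: the azomethine imine. It's a five-membered ring made of N6, N8, two methylene carbons and a carbonyl carbon, and the carbonyl carbon is bonded to N6. N6 carries the formal negative charge and N8 the formal positive charge. N8 also holds an exocyclic methylene carbon, C1, through a double bond. The partner in each member is a monosubstituted alkene: a terminal methylene carbon, C7, double-bonded to C9. Two bonds form, C1-C7 and N6-C9. C1-N8 drops to a single bond, and C7-C9 drops to a single bond.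

The one change is the group on C9, which is itself a reacting atom, an end of the new N6-C9 bond. In the cyclopropyl member that group is a three-membered carbon ring, attached through one ring carbon. In the methoxymethyl member it is attached through a methylene carbon, which is bonded to an ether oxygen that carries a methyl group.

Each product is a bicycle of two five-membered rings sharing the nitrogen-nitrogen bond. The new ring runs N6, N8, C1, C7, C9, and the original ring still has its carbonyl.

Either member's barrier starts from the separated molecules; the geometries come from B3LYP-D3(BJ)/def2-SVP for both levels; every barrier below is an electronic energy in the gas phase; two barriers that lie 1.0 kcal/mol or less apart count as too close to call.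

At M06-2X/def2-TZVP, the cyclopropyl member has a barrier of 8.5 kcal/mol and the methoxymethyl member one of 5.1 kcal/mol; the gap is 3.4 kcal/mol, and the lower barrier is the methoxymethyl member's.

The cyclopropyl member comes to a barrier of 7.7 kcal/mol at ωB97M-V/def2-TZVP, the methoxymethyl member to one of 4.7 kcal/mol: the two lie 3.0 kcal/mol apart, and the methoxymethyl member has the lower barrier.

The barriers move by -0.8 kcal/mol for the cyclopropyl member and by -0.4 kcal/mol for the methoxymethyl member between M06-2X/def2-TZVP and ωB97M-V/def2-TZVP; the gap between the two, counted as the methoxymethyl member's barrier less the cyclopropyl member's, changes from -3.4 kcal/mol to -3.0 kcal/mol, by 0.4 kcal/mol.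

Across 242 counted pairs of 267 reactions in this class, a gap moves by 0.2 kcal/mol in the median where a barrier moves by 0.7 kcal/mol (sizes alone), and by 0.4 kcal/mol or less in eight pairs of ten; taken over the 189 pairs whose gap is called at M06-2X/def2-TZVP: the same order at ωB97M-V/def2-TZVP in 182, the other order in none, too close to call in 7; this pair is among those counted.

When a further pair of the class is taken up, the gap at M06-2X/def2-TZVP stands for the gap at ωB97M-V/def2-TZVP, give or take 0.4 kcal/mol in eight cases of ten; the barriers themselves move at least twice as far: 0.7 kcal/mol in the median against 0.2 kcal/mol; these numbers leave aside how near either level comes to the truth.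

Worked on this pair: a move of 0.4 kcal/mol, within the allowance of 0.4 kcal/mol; the methoxymethyl member has the lower barrier at M06-2X/def2-TZVP and at ωB97M-V/def2-TZVP alike: the order holds.

How often such an estimate holds was counted on some computed cases of the class; for further cases it may hold less often.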